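`C1CC([CH2:10]/[CH:5]=[CH:2]\[CH:9]=[CH:6]/[CH:7]=[CH2:4])C1>>C1CC(/[CH:10]=[CH:5]/[CH:2]=[CH:9]\[CH:6]=[CH:7]/[CH3:4])C1`

`N#Cc1cccc([CH2:10]/[CH:5]=[CH:2]\[CH:9]=[CH:6]/[CH:7]=[CH2:4])c1>>N#Cc1cccc(/[CH:10]=[CH:5]/[CH:2]=[CH:9]\[CH:6]=[CH:7]/[CH3:4])c1`

Taken from left to right as drawn, the one reaction is a [1,7]-sigmatropic hydrogen shift and so is the other.

Both reactions share one chain of carbons, C10, C5, C2, C9, C6, C7 and C4 in that order. In the cyclobutyl member and the 3-cyanophenyl member alike, the left-hand side is a triene whose chain ends in a methylene group at C4 and starts at C10, a saturated carbon that holds H10 and the varied group. The right-hand side is an isomeric triene: C4 is a methyl end carrying the former H10, and C10 is an alkene carbon holding the varied group. Between the two sides, H10-C4 forms and H10-C10 breaks. C10-C5, C2-C9 and C6-C7 each rise to a double bond; C5-C2, C9-C6 and C7-C4 each drop to a single bond.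

The one group that is changed is the one on C10. In the cyclobutyl member it is a ring of four saturated carbons, bonded to C10 through one of them. In the 3-cyanophenyl member it is a benzene ring bonded to C10, with a cyano group on the ring carbon two bonds from the point of attachment. On both sides of each reaction, this group sits directly on C10, an atom whose bonds change. The group stands six chain bonds from C4. The cyano group lies further off, on the ring, and on no atom whose bonds change.

Both reaction energies are defined alike: the difference between the reactant and the product, each at its lowest located minimum, with the left-hand side subtracted; the reaction energies compared are electronic ones, from the single level B3LYP-D3(BJ)/def2-SVP; the same structures, those optimised in the gas phase, are used in both media; which member has the lower, that is the more negative, reaction energy is said only for differences above 1.0 kcal/mol.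

In the gas phase the reaction energy of the cyclobutyl member is -3.4 kcal/mol and that of the 3-cyanophenyl member -7.5 kcal/mol; the 3-cyanophenyl member's reaction energy is the lower of the two, by 4.1 kcal/mol.

The cyclobutyl member's reaction energy in a conductor-like polarizable continuum model of acetonitrile amounts to -3.5 kcal/mol, the 3-cyanophenyl member's to -7.6 kcal/mol: a difference of 4.1 kcal/mol, and the 3-cyanophenyl member lies lower.

The difference, the 3-cyanophenyl member's reaction energy less the cyclobutyl member's, is what a formal exchange would cost or give: the 3-cyanophenyl member's reaction forwards together with the cyclobutyl member's backwards.

The shifts from the gas phase to the conductor-like model of acetonitrile are -0.1 kcal/mol (the cyclobutyl member) and -0.1 kcal/mol (the 3-cyanophenyl member); the difference is -4.1 kcal/mol both times: unchanged to the tenth.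

Within the class (140 counted pairs from 63 reactions), the median shift of a reaction energy is 0.2 kcal/mol in size, the median change of a difference 0.2 kcal/mol; eight in ten differences change by 0.6 kcal/mol or less; a lower member can be named in the gas phase in 90 pairs: in the conductor-like model of acetonitrile the same member is lower in 87, the other in none, and the call is too close in 3; this pair was itself counted.

In the case of one more pair from this class, the difference in the conductor-like model of acetonitrile can be put equal to the one in the gas phase, a rule that is off by 0.6 kcal/mol or less eight times out of ten; in 87 of the 90 ranked pairs the lower member stays the same; here the difference is no steadier than a single reaction energy, whose median shift is 0.2 kcal/mol against 0.2 kcal/mol; the accuracy of the continuum model is not what these counts test.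

The rule holds exactly here: the difference is the same to the tenth at both settings; in the gas phase as in the conductor-like model of acetonitrile, the lower reaction energy belongs to the 3-cyanophenyl member.

How often such an estimate holds was counted on some computed cases of the class; for further cases it may hold less often.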